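I start with what is drawn: `COc1cccc([C@@H:6]2[CH:8]=[CH:2][CH2:5]2)c1>>COc1cccc(/[CH:6]=[CH:8]/[CH:2]=[CH2:5])c1`. C6 carries the aryl ring, a phenyl with a methoxy group meta to the point of attachment. C6 also carries one hydrogen. Its ring neighbours are C8 and C5. C5 is a methylene end. C8 and C2 share the ring's double bond. The ring has four atoms. On the right that ring is gone, and the aryl ring sits on the end of a diene. C6-C5 breaks. C6-C8 rises to a double bond. C2-C5 rises to a double bond. C8-C2 drops to a single bond. As drawn, from left to right, this step is an electrocyclic ring opening of a cyclobutene.

What should this cost? The forecaster reasoned that the aryl ring would stabilize C6 through conjugation as C6-C5 stretches. It expected the transition state to gain some of the product's conjugation already. It expected a barrier under that of the unsubstituted parent. And the energy of the whole step? It expected the opening of the four-membered ring to release energy. The forecaster reasoned that trading a carbon-carbon single bond for a pi bond would offset part of that. It expected the conjugated trans product to add further stabilization. It concluded that the step should be exothermic.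

I need a convention now. The level is ωB97M-V/def2-TZVP//B3LYP-D3(BJ)/def2-SVP in the gas phase and the energies are given in electronic energy, unless something else is named; a barrier is counted from the reactant at its lowest located minimum. The calculation arrives at a 31.3 kcal/mol barrier in electronic energy above the reactant at its lowest located minimum at ωB97M-V/def2-TZVP//B3LYP-D3(BJ)/def2-SVP in the gas phase. The blind forecast of 31.0 kcal/mol for the barrier in electronic energy above the reactant at its lowest located minimum at ωB97M-V/def2-TZVP//B3LYP-D3(BJ)/def2-SVP in the gas phase lies 0.3 kcal/mol under the calculated value and counts as a hit.

I take the kinds of energy in turn. First I write down a 29.7 kcal/mol barrier in electronic energy with zero-point energy above the reactant at its lowest located minimum at ωB97M-V/def2-TZVP//B3LYP-D3(BJ)/def2-SVP in the gas phase. Next I have a 29.6 kcal/mol barrier in enthalpy above the reactant at its lowest located minimum at ωB97M-V/def2-TZVP//B3LYP-D3(BJ)/def2-SVP in the gas phase. Then comes a 29.8 kcal/mol barrier in free energy (harmonic, 1 atm) above the reactant at its lowest located minimum at ωB97M-V/def2-TZVP//B3LYP-D3(BJ)/def2-SVP in the gas phase. The low modes are next, with a 29.7 kcal/mol barrier in free energy (low modes after Grimme, 1 atm) above the reactant at its lowest located minimum at ωB97M-V/def2-TZVP//B3LYP-D3(BJ)/def2-SVP in the gas phase.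

One more choice remains. A standard state names the reference of a free energy: a fixed pressure for a gas, a fixed concentration for a dissolved species. I switch to the concentration and note a 29.8 kcal/mol barrier in free energy (harmonic, 1 M) above the reactant at its lowest located minimum at ωB97M-V/def2-TZVP//B3LYP-D3(BJ)/def2-SVP in the gas phase. With the low modes treated again, I note a 29.7 kcal/mol barrier in free energy (low modes after Grimme, 1 M) above the reactant at its lowest located minimum at ωB97M-V/def2-TZVP//B3LYP-D3(BJ)/def2-SVP in the gas phase.

Now the zero of the count. The minimum at the reactant end of the path is a starting point of its own. From there I read a 31.3 kcal/mol barrier in electronic energy above the minimum at the reactant end of the path at ωB97M-V/def2-TZVP//B3LYP-D3(BJ)/def2-SVP in the gas phase.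

Where does the step lead? The path ends at a reaction energy of -8.6 kcal/mol in electronic energy between the minima at the two ends of the path at ωB97M-V/def2-TZVP//B3LYP-D3(BJ)/def2-SVP in the gas phase. Beside it I set a reaction energy of -13.5 kcal/mol in electronic energy between the minima at the two ends of the path at B3LYP-D3(BJ)/def2-SVP in the gas phase. The last count is a reaction energy of -11.7 kcal/mol in electronic energy between the separate, relaxed molecules of the two sides at ωB97M-V/def2-TZVP//B3LYP-D3(BJ)/def2-SVP in the gas phase. The blind forecast of -13.0 kcal/mol for the reaction energy in electronic energy between the separate, relaxed molecules of the two sides at ωB97M-V/def2-TZVP//B3LYP-D3(BJ)/def2-SVP in the gas phase lies 1.3 kcal/mol under the calculated value and counts as a hit.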